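In `CC[C:6](CC)=[N+:1](C)[BH3-:3]>>CC[CH:6](CC)[N:1](C)[BH2:3]`, one bond has to be made, H3-C6, and one has to be broken, B3-H3.

The step drawn here, read from left to right, is a hydride shift from boron to carbon in the Lewis adduct of a borane and an imine. The step starts from the Lewis adduct of the borane and the imine, and the B-N bond stays; the saddle point and the path are computed here for that adduct alone, in the gas phase.

What does the left side hold? One molecule, with a formal positive charge on N1 and a formal negative charge on B3, and with C6-N1 drawn as a double bond. A methyl group sits on N1.

What sits at the carbon end of the new bond? C6 bears two ethyl groups and carries no hydrogen on the left side. On the right side H3 is its one hydrogen, and C6-N1 drops to a single bond.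

What sits at the boron end of the broken bond? B3 bears three hydrogens on the left side, H3 among them. On the right side it bears two.

What does the right side hold? One molecule again, a neutral aminoborane, in which N1 and B3 both stand uncharged.

Each reaction energy is the difference between the reactant and the product, each at its lowest located minimum: what the product side has, less what the reactant side has; throughout this class one molecule becomes another; a single level serves throughout, B3LYP-D3(BJ)/def2-SVP in the gas phase, for geometries and harmonic frequencies too. In electronic energy the reaction energy is -25.3 kcal/mol, with zero-point energy -23.3 kcal/mol: this step's correction comes to +2.0 kcal/mol.

Every vibration keeps some energy even at absolute zero, its zero-point energy; the number of molecules stays the same, so no free motion is traded for vibration: the correction comes from vibrations that have grown stiffer or softer. Whatever the class, over 14,077 computed steps in which one molecule becomes another, the largest with 26 non-hydrogen atoms, the middle one of the corrections is 0.0 kcal/mol; four in five stay between -0.9 kcal/mol and +1.8 kcal/mol; for a step whose class is not counted, that gives: the electronic reaction energy as it stands, margin 1.8 kcal/mol.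

+1.8 kcal/mol is the median correction of 90 counted steps of this one class; four in five of them lie from +1.1 kcal/mol to +2.8 kcal/mol; this step's own correction lies inside that range. The finer rule puts the reaction energy with zero-point energy of a further step of the class at its electronic reaction energy plus 1.8 kcal/mol, margin 1.0 kcal/mol (how far that range reaches from its median); the margins told here describe the correction's spread, not the reaction energy's accuracy.

Here the rule by the count of molecules leaves -25.3 kcal/mol as it stands, and the calculation gives -23.3 kcal/mol: a gap of 2.0 kcal/mol, outside that rule's margin of 1.8 kcal/mol. The class's rule on this step: -25.3 kcal/mol plus 1.8 kcal/mol gives -23.5 kcal/mol, 0.2 kcal/mol from the computed -23.3 kcal/mol, inside the class's margin of 1.0 kcal/mol; here the class's rule comes nearer.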